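Which bonds are made and broken in the step `CC[S:1]([CH2:3][CH3:2])=[N:8]S(=O)(=O)C1CC1>>[CH2:2]=[CH2:3].CC[S:1][NH:8]S(=O)(=O)C1CC1`, and where does this step stand in its class? The step drawn here, read from left to right, is a syn elimination of a sulfilimine over five centres, the nitrogen taking the beta hydrogen, giving an alkene and a sulfenamide.

The new bond is H2-N8, while H2-C2 and C3-S1 are lost. C2-C3 rises to a double bond. The left side is one molecule, the sulfilimine `CC[S:1]([CH2:3][CH3:2])=[N:8]S(=O)(=O)C1CC1`. Its sulfur, S1, carries two ethyl groups and is drawn with a double bond to N8. One of these ethyl groups is the reacting one: C3 is its methylene carbon, bound to S1, and C2 is its methyl carbon, bearing H2 and two further hydrogens. The second ethyl group has no named atoms. Beyond S1, N8 has one further partner, the sulfur of a sulfonyl group, and that sulfur carries two oxygens and a cyclopropyl ring of three carbons. The right side is two separate molecules. One is ethene, `[CH2:2]=[CH2:3]`, built from C2 and C3, each now a methylene end. The other is the sulfenamide `CC[S:1][NH:8]S(=O)(=O)C1CC1`, in which S1 bears one ethyl group and is drawn with a single bond to N8, and N8 bears the former H2 and the sulfonyl group.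

The comparison is of electronic energies in the gas phase; a reaction energy is the difference between the separate, relaxed molecules of the two sides; one set of geometries, optimised at B3LYP-D3(BJ)/def2-SVP, serves both levels. From B3LYP-D3(BJ)/def2-SVP to ωB97M-V/def2-TZVP this step's reaction energy goes from 0.0 kcal/mol to 5.3 kcal/mol, a shift of +5.3 kcal/mol. Over 95 counted steps of this class, the median shift is +4.6 kcal/mol and eight of ten fall between +3.8 kcal/mol and +5.8 kcal/mol; this step, one of those counted, lies inside that span. On a further step of the class, add 4.6 kcal/mol to its reaction energy at B3LYP-D3(BJ)/def2-SVP to estimate the one at ωB97M-V/def2-TZVP, with a margin of 1.2 kcal/mol, as far as that span reaches from the median; what the margin covers is the shift's spread among the counted steps, not the error of either level. On this step: 0.0 kcal/mol plus 4.6 kcal/mol gives 4.6 kcal/mol; the calculation at ωB97M-V/def2-TZVP has 5.3 kcal/mol, 0.7 kcal/mol away, inside the margin; without the median shift the two values lie 5.3 kcal/mol apart.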